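`CC[S:7]([CH2:4][CH3:8])=[N:1]S(=O)(=O)c1ccoc1`

Sulfur S7 of the sulfilimine `CC[S:7]([CH2:4][CH3:8])=[N:1]S(=O)(=O)c1ccoc1` carries two ethyl groups and is drawn with a double bond to N1, and N1 bears a sulfonyl group attached to a furan ring. The whole step is drawn as `CC[S:7]([CH2:4][CH3:8])=[N:1]S(=O)(=O)c1ccoc1>>[CH2:8]=[CH2:4].CC[S:7][NH:1]S(=O)(=O)c1ccoc1`. As drawn, from left to right, this step is a syn elimination of a sulfilimine over five centres, the nitrogen taking the beta hydrogen, giving an alkene and a sulfenamide. One ethyl group supplies the carbons of the alkene: C4 is its methylene carbon, bonded to S7, and C8 is its methyl carbon, which carries H8 and two further hydrogens. C4 bears two hydrogens beside its bonds to S7 and C8, so the two carbons have hydrogen as their only substituent. N1 carries no hydrogen in the reactant. The five centres of the step are H8, C8, C4, S7 and N1. Two molecules stand on the product side. Ethene `[CH2:8]=[CH2:4]` consists of C8, C4 and four hydrogens, and H8 is absent from it. The sulfenamide `CC[S:7][NH:1]S(=O)(=O)c1ccoc1` has the former H8 on N1, and its sulfur-nitrogen bond is drawn single where the reactant has it double. S7 there has a single ethyl group. The new bond is H8-N1. Lost are H8-C8 and C4-S7. C8-C4 rises to a double bond. Energies, geometries and harmonic frequencies alike come from B3LYP-D3(BJ)/def2-SVP, gas phase; for both reaction energies the reactant side's energy is taken off the product side's: a difference between the separate, relaxed molecules of the two sides; the class is one in which one molecule becomes two; 298.15 K, every species an ideal gas at 1 atm; the entropy term means minus the temperature times the entropy of the product side less that of the reactant side, so lost entropy shows as a plus. This step's reaction energy: 1.3 kcal/mol in electronic energy, -11.9 kcal/mol in free energy; the correction is -13.2 kcal/mol. The entropy term alone comes to -11.1 kcal/mol: two molecules move and turn freely where one did, and what was vibration is now free motion; the rest of the correction, -2.1 kcal/mol, is zero-point energy and thermal enthalpy. Class aside, over 8,900 computed steps in which one molecule becomes two, none larger than 27 non-hydrogen atoms, the correction has a median of -15.2 kcal/mol, and four in five lie between -17.1 kcal/mol and -13.4 kcal/mol; where no class is known, the rule by the count of molecules serves: take 15.2 kcal/mol off the electronic reaction energy and keep a margin of 1.9 kcal/mol. That margin comes from the steps counted, most of which lose a small molecule, and does not hold for every class: many steps that split a molecule take off about 18 kcal/mol. For the 95 steps counted in this class alone the correction has a median of -13.7 kcal/mol and spans -15.0 kcal/mol to -13.3 kcal/mol in four cases of five; the step told here stands over that range. On a further step of the class the estimate of the reaction energy in free energy is its electronic reaction energy less 13.7 kcal/mol, with a margin of 1.3 kcal/mol (how far that range reaches from its median: at least four in five of the counted steps stay within that margin); such a margin covers the correction alone and says nothing of how accurate either reaction energy is. Worked on this step, the rule by the count of molecules gives -13.9 kcal/mol; the calculation has -11.9 kcal/mol; the two lie 2.0 kcal/mol apart, outside the count's margin of 1.9 kcal/mol. With the class known, 1.3 kcal/mol less 13.7 kcal/mol comes to -12.4 kcal/mol, which leaves 0.5 kcal/mol to the computed -11.9 kcal/mol, inside the class's margin of 1.3 kcal/mol; on this step the class's rule is the closer of the two; a step beyond the end of the class's range that lies nearer the median can still lie inside the class's margin, which is that range's longer side.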